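One bond has to be made and one broken in `C/[C:4](=[CH:7]/[C:3](C(F)(F)F)=[O:2])[O:1][C:8](=O)c1c(F)c(F)c(F)c(F)c1F>>C[C:4](/[CH:7]=[C:3](/C(F)(F)F)[O:2][C:8](=O)c1c(F)c(F)c(F)c(F)c1F)=[O:1]`: O2-C8 forms and O1-C8 breaks. As drawn, from left to right, this step is a 1,5-shift of an acyl group between the two oxygens of an enol ester of a 1,3-dicarbonyl compound.

The reactant, `C/[C:4](=[CH:7]/[C:3](=[O:2])C(F)(F)F)[O:1][C:8](=O)c1c(F)c(F)c(F)c(F)c1F`, has a backbone that runs O1, C4, C7, C3, O2: three carbons between two oxygens. C4 bears a methyl group and O1, and a double bond joins it to C7. C7 carries one hydrogen and is joined to C3 by a single bond. C3 bears a trifluoromethyl group and is doubly bonded to O2, which has no other partner. O1 is the ester oxygen, and its second bond goes to C8, the carbonyl carbon of a pentafluorobenzoyl group. The carbonyl oxygen on C8 has no label and remains doubly bonded to C8 on both sides of the arrow. The aryl ring on C8 is a six-membered carbon ring with fluorine on all five free positions. As drawn, O1 and C3 stand on the same side of the C7-C4 double bond.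

In the same step, four bonds of the backbone change order: C3-C7 rises to a double bond, C4-O1 rises to a double bond, O2-C3 drops to a single bond and C7-C4 drops to a single bond. The methyl group, the trifluoromethyl group and the aryl ring keep their bonds. In the product, `C[C:4](=[O:1])/[CH:7]=[C:3](\[O:2][C:8](=O)c1c(F)c(F)c(F)c(F)c1F)C(F)(F)F`, C4 is the carbonyl carbon of a methyl ketone, and O2 is the new ester oxygen, bound to both C3 and C8. As drawn, O2 and C4 stand on the same side of the new C3-C7 double bond.

Gas phase, electronic energies, barriers from the reactant at its lowest located minimum; the geometries come from B3LYP-D3(BJ)/def2-SVP. This step's barrier reads 18.8 kcal/mol at M06-2X/def2-TZVP and 16.3 kcal/mol at ωB97M-V/def2-TZVP, a move by -2.5 kcal/mol. Its class, 160 steps computed alike, has a median of -2.1 kcal/mol for that change, with eight of ten from -2.6 kcal/mol to -1.7 kcal/mol: this step lies inside that span. In eight of ten or more of these steps the class's median, added to the barrier at M06-2X/def2-TZVP, gave the barrier at ωB97M-V/def2-TZVP to within 0.5 kcal/mol: on a next step of the class computed alike allow for that much. For this step the sum is 16.7 kcal/mol and the barrier at ωB97M-V/def2-TZVP 16.3 kcal/mol: 0.4 kcal/mol apart, within the allowance.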